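`O=[C:1]([N:5]=[N+:2]=[N-:3])[C:6]1(C2CCC2)CC1>>[N:3]#[N:2].O=[C:1]=[N:5][C:6]1(C2CCC2)CC1`

`COC[C:6]1([C:1](=O)[N:5]=[N+:2]=[N-:3])CC1>>COC[C:6]1([N:5]=[C:1]=O)CC1.[N:2]#[N:3]`

Taken from left to right as drawn, the one reaction is a Curtius rearrangement and so is the other.

The single change between the two structures is one group: a cyclobutyl group in the cyclobutyl member, a methoxymethyl group in the methoxymethyl member. On the left-hand side of each reaction stands one molecule, an acyl azide, in which C6 is bonded to the carbonyl carbon C1 and C1 to the azide chain N5, N2, N3. On the right-hand side stand two molecules: an isocyanate, with the chain C6, N5, C1 ending in oxygen, and molecular nitrogen, made of N2 and N3. The changes are the same in both members. The C6-N5 bond forms. The C6-C1 bond breaks, and the N5-N2 bond breaks, which separates N2 and N3 from the rest. C1-N5 rises to a double bond. N2-N3, drawn double on the left-hand side, is a triple bond on the right-hand side. The changed group stands on C6 on both sides of both reactions: directly on an atom whose bonds change.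

The four numbers rest on the structures optimised at B3LYP-D3(BJ)/def2-SVP, on which the harmonic frequencies are computed at the same level; the level B3LYP-D3(BJ)/def2-SVP and the gas phase are common to the four reaction energies; reaction energies are ranked with their signs, the more negative being the lower, and not ranked at 1.0 kcal/mol or less apart; right-hand side less left-hand side, taken between the separate, relaxed molecules of the two sides: that is either member's reaction energy; in the free energies the temperature is 298.15 K and each molecule is an ideal gas at 1 atm; where one molecule becomes two, vibration is traded for the free motion of a further molecule, and the entropy so gained puts the reaction energy in free energy below the electronic one. For the reaction energy in electronic energy the calculation returns -41.9 kcal/mol for the cyclobutyl member and -41.7 kcal/mol for the methoxymethyl member; the two differ by 0.2 kcal/mol: too close to call. The reaction energies in free energy are -55.3 kcal/mol (the cyclobutyl member) and -54.0 kcal/mol (the methoxymethyl member); the two differ by 1.3 kcal/mol, with the cyclobutyl member the lower. On paper, the methoxymethyl member's reaction forwards and the cyclobutyl member's backwards add up to an exchange, whose energy is the methoxymethyl member's reaction energy less the cyclobutyl member's. The shifts from electronic energy to free energy are -13.4 kcal/mol (the cyclobutyl member) and -12.3 kcal/mol (the methoxymethyl member); with its sign, the difference is +0.2 kcal/mol before and +1.3 kcal/mol after the change, 1.1 kcal/mol apart. In this class, where 297 pairs of 203 reactions are counted, signs aside, the median is 12.7 kcal/mol for a reaction energy's shift and 0.4 kcal/mol for a difference's change, and 0.8 kcal/mol bounds the change in eight pairs out of ten; for the 148 pairs that can be ranked in electronic energy, the ranking in free energy is the same in 126, reversed in none and too close to call in 22; this pair was itself counted. On a further pair from this class, estimate the difference in free energy by the one in electronic energy; eight times out of ten the two lie within 0.8 kcal/mol; the lower member stays the lower in 126 of 148 pairs that can be ranked; for a single reaction energy the median shift is 12.7 kcal/mol, two times the difference's 0.4 kcal/mol or more; what is measured is the change of the kind of energy, not the error of the harmonic treatment. Carried over unchanged, this pair's difference would be off by 1.1 kcal/mol, outside the 0.8 kcal/mol allowed; in electronic energy no lower member can be named, while in free energy the cyclobutyl member lies lower.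

How often such an estimate holds was counted on some computed cases of the class; for further cases it may hold less often.

B3LYP-D3(BJ)/def2-SVP puts the electronic reaction energies too high: on the same geometries ωB97M-V/def2-TZVP gives -50.1 kcal/mol for the cyclobutyl member and -51.2 kcal/mol for the methoxymethyl member. By those values the methoxymethyl member has the lower reaction energy. In free energy, by the same corrections as above, they become -63.5 kcal/mol for the cyclobutyl member and -63.5 kcal/mol for the methoxymethyl member, so there the two reaction energies are too close to rank.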